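Read as drawn, `C[N-:7][N+:6]#[C:3]C(F)(F)F.CC(=O)O[CH:2]=[CH2:8]>>CC(=O)O[C@@H:2]1[C:3](C(F)(F)F)=[N:6][N:7](C)[CH2:8]1` carries a trifluoromethyl group on C3, a methyl group on N7 and, on the other partner, an acetoxy group on C2. As drawn, from left to right, this step is a 1,3-dipolar cycloaddition of a nitrile imine to an alkene. The nitrile imine `C[N-:7][N+:6]#[C:3]C(F)(F)F` is an open chain of three reacting atoms, N7, N6 and C3. N7 bears the methyl group and a formal negative charge, while N6 bears a formal positive charge and no substituent. C3 is triple-bonded to N6 and has the trifluoromethyl group as its one substituent. The alkene `[CH2:8]=[CH:2]OC(C)=O` is vinyl acetate, and its double bond joins C2 to C8. C2 bears one hydrogen and the oxygen of the acetoxy group, whose carbonyl group lies outside the bonds that change. C8 is a methylene end with two hydrogens. The labels pair the ends of the two molecules: the carbon with the trifluoromethyl group meets the carbon with the acetoxy group, and the methylated nitrogen meets the methylene end. Two bonds form in this step, C3-C2 and N7-C8. C2-C8 drops to a single bond, and C3-N6, a triple bond in the reactant, stands as a double bond in the product. N7-N6 is drawn as a single bond on both sides. At the saddle point the reacting atoms form a ring of five atoms. The product `CC(=O)O[C@H:2]1[CH2:8][N:7](C)[N:6]=[C:3]1C(F)(F)F` holds a new five-membered ring with no formal charge on either nitrogen, and C2, with its acetoxy group and one hydrogen, is now a stereocentre drawn with a defined configuration. Electronic energies in the gas phase, barriers from the separated molecules; both levels on geometries from B3LYP-D3(BJ)/def2-SVP. At B3LYP-D3(BJ)/def2-SVP this step's barrier is 2.8 kcal/mol, at B3LYP-D3(BJ)/def2-TZVP 7.1 kcal/mol: a move by +4.3 kcal/mol. The class's own record, 173 steps computed alike: a median move of +2.6 kcal/mol, eight of ten from +2.1 kcal/mol to +3.9 kcal/mol: this step lies over the upper end of that span. What to allow for on a next step of this class computed alike: 1.3 kcal/mol around the barrier at B3LYP-D3(BJ)/def2-SVP with the class's median added, as in eight of ten or more of these steps. For this step the sum did not come within the allowance: 5.4 kcal/mol, 1.7 kcal/mol from its barrier at B3LYP-D3(BJ)/def2-TZVP; with nothing added the two barriers lie 4.3 kcal/mol apart; this step is one of the 173 steps counted.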